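Picture what the forecaster had on the desk: the drawn structures, the bonds that change, and what was asked. It had no geometry and no energy. You have the same view for now, so look at `C[N:3](O)[C:2](=[O:4])[CH:1](O)CO>>[O+:4]#[C-:2].C[N:3](O)[CH:1](O)CO`.

What do the drawings say? In the reactant `C[N:3](O)[C:2](=[O:4])[CH:1](O)CO` the carbonyl carbon C2 sits between N3 and C1. N3 carries a methyl group and a hydroxyl group, and C1 carries a hydroxyl group and a hydroxymethyl group. In the products C2 and O4 make up carbon monoxide, `[C-:2]#[O+:4]`, and the rest is `C[N:3](O)[CH:1](O)CO`. C1-C2 breaks, N3-C2 breaks, and C1-N3 forms. The three reacting atoms C1, C2 and N3 make a ring of three at the saddle point.

How did the forecast go on from there? The forecaster reasoned that the barrier would be large because the bonding between the nitrogen and the carbonyl group is destroyed and a carbon-carbon single bond is broken. It thought that the angles of the small ring would add to the cost. The forecaster argued that the groups on N3 should help the nitrogen to bridge, and that the hydroxyl group on C1 should steady that carbon. These helps were expected to trim the barrier without making it small. The forecaster judged that the products should lie above the reactant in energy, and it reasoned that this would push the transition state toward the product geometry. Both breaking bonds should then be considerably stretched. The forecaster expected C1-C2 to be the more stretched of the two, since the bridging nitrogen was thought to keep some bonding to C2.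

Now the calculation.

The RGD1 data set gives the saddle point and the energies: electronic energies at B3LYP-D3/TZVP in the gas phase, each side as the set optimised it, each molecule on its own. Ours, on the set's geometries, are the bond orders (Wiberg, IAO basis) and the IAO charges, at B3LYP-D3(BJ)/def2-SVP. The set assigned the saddle point to this reaction with a trained classifier, and it reports no path followed from it at a DFT level.

Where do the three ring atoms stand? The calculation gives C1-N3 at 2.22 Å and C1-C2 at 2.33 Å and N3-C2 at 1.44 Å at the transition state. And the bond orders? The bond order of N3-C2 at the transition state, 1.08, is larger than that of C1-C2, 0.24. On how much each breaking bond has changed: C1-C2 has made 74% of its change in bond order at the transition state, and N3-C2 has made 17% of its change in bond order. For the forming bond, C1-N3 has made 32% of its change in bond order. Over all three, on average the three forming and breaking bonds stand at 41% of their change in bond order.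

How high is the climb? The calculation gives a barrier of 81.6 kcal/mol above the reactant. For the two sides it gives a reaction energy of 21.6 kcal/mol. For the way back it gives a 60.0 kcal/mol reverse barrier above the separate products.

Now take the items one at a time. On the carbon-carbon distance: the blind forecast of 2.05 Å for C1-C2 at the transition state was 0.28 Å too short. On the nitrogen-carbon distance: the forecast of 1.95 Å for N3-C2 was 0.51 Å too long. On the position of the saddle point: the blind forecast that the transition state would be late does not hold: the saddle point is central. On the barrier: the blind forecast of 62.0 kcal/mol for the barrier was 19.6 kcal/mol too low.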